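`N#CC[N:3]=[N+:8]=[N-:4].CC(C)(C)O/[CH:1]=[CH:9]\C`

Start with the ring of five atoms in which the bonds change: N3, N8 and N4 of the azide, C9 and C1 of the alkene. You can trace that ring on the reaction as drawn: `N#CC[N:3]=[N+:8]=[N-:4].CC(C)(C)O/[CH:1]=[CH:9]\C>>CC(C)(C)O[C@H:1]1[N:3](CC#N)[N:8]=[N:4][C@H:9]1C`. As drawn, from left to right, this step is a 1,3-dipolar cycloaddition of an azide to an alkene.

Look at the azide. Its chain of three nitrogens runs from N3, which carries a methylene group bearing the cyano group, through N8, which holds the formal positive charge, to N4, which holds the formal negative charge. Now the alkene. C1 carries the tert-butoxy group through its oxygen, and C9 carries a methyl group. What has to change, going by the drawing? Compare the two sides of the arrow and you see that two bonds form, N3-C1 and N4-C9. C1-C9 drops to a single bond, and so does N3-N8. In the drawn product the cyanomethyl group stands on a ring nitrogen next to the carbon with the tert-butoxy group, and the carbon with the methyl group is bound to N4.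

Three things remain open: where the transition state lies, how high it stands, and in what sequence the two new bonds change. Two conventions come with the numbers. Note that here the level is B3LYP-D3(BJ)/def2-SVP in the gas phase, energies are told in electronic energy and a barrier is measured from the complex of the two partners, save where something else is named. Note too that the charges are IAO charges and the bond orders are of Wiberg's kind, in the IAO basis.

Keep your eye on N3-C1 and N4-C9 now. Where does the transition state lie? 34% of the way along the stretch of the path in which the bonds change, the electronic energy at B3LYP-D3(BJ)/def2-SVP in the gas phase lies 14.9 kcal/mol above the complex of the two partners; N3-C1 measures 2.41 Å (bond order 0.20), N4-C9 measures 2.00 Å (0.43). And how far have N3-C1 and N4-C9 come at that point, early or late? Early or late is judged here by the bond orders: on average the two forming bonds have come 32% of their way at the transition state (early under 40%, late over 60%), which makes it early; the place on the way, in per cent of the stretch, is a second measure.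

How high is the barrier that N3-C1 and N4-C9 have to cross? The calculation gives a 14.9 kcal/mol barrier at B3LYP-D3(BJ)/def2-SVP in the gas phase, in electronic energy, above the complex of the two partners. Beside it stands a 20.6 kcal/mol barrier at ωB97M-V/def2-TZVP//B3LYP-D3(BJ)/def2-SVP in the gas phase, in electronic energy, above the complex of the two partners.

Do N3-C1 and N4-C9 change together or one after the other? Along the path N4-C9 changes before N3-C1. And by what point has each of the two made half of its change? N4-C9 has made half of its change by 38% of the stretch of the path in which the bonds change, while N3-C1 has made half of its change by 64% of that stretch. The path has a single stage.

Look again at N3-C1 and N4-C9, now towards the close of the stretch in which they change. 99% of the way along the stretch of the path in which the bonds change, the electronic energy at B3LYP-D3(BJ)/def2-SVP in the gas phase lies 14.8 kcal/mol below the complex of the two partners; N3-C1 measures 1.61 Å (bond order 0.86), N4-C9 measures 1.48 Å (0.98). Mind you, the point at 99% of that stretch is not the path's end: its energy stands 12.6 kcal/mol above the minimum at the product end of the path. Overall the step has a -27.4 kcal/mol reaction energy at B3LYP-D3(BJ)/def2-SVP in the gas phase, in electronic energy, between the minima at the two ends of the path.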